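A methyl group and a methylene end sit on the reacting carbon of one molecule, while a methoxy group and an imine nitrogen sit on the reacting carbon of the other: `C=[CH:6]C.[H]/N=[CH:8]/[O:3]C>>C[OH:3].[H]/N=[CH:8]/[C:6](=C)C`. In this step, as in every member of its class, a carbon-carbon bond forms, a hydrogen-oxygen bond forms, a carbon-hydrogen bond breaks and a carbon-oxygen bond breaks; the members are steps that start from two molecules, all from a public data set and recomputed here. The class takes in which changing bonds share an atom and leaves out all else in a structure; in size the members go up to 10 non-hydrogen atoms. One molecule, `C=[CH:6]C`, is propene. Its central carbon C6 carries the hydrogen H6 and the methyl group, and a double bond joins it to the methylene end. The other molecule, `[H]/N=[CH:8]/[O:3]C`, is the methyl ester of formimidic acid. Its carbon C8 carries one hydrogen, a double bond to a nitrogen that bears a hydrogen, and a single bond to the oxygen O3. The methyl group of the ester stands on O3. In this step C6-H6 breaks, and C8-O3 breaks in the same step. At the saddle point the reacting atoms C6, H6, O3 and C8 form a ring of four atoms. O3-H6 forms and gives methanol, `C[OH:3]`, in which O3 bears the former H6 and the methyl group. C8-C6 forms and gives `[H]/N=[CH:8]/[C:6](=C)C`, in which C6 bears C8 in the place of H6 and C8 bears C6 in the place of O3. In this class two molecules meet at the saddle point; its barriers here are measured from the separated molecules, at B3LYP-D3(BJ)/def2-SVP, on that level's own geometries and harmonic frequencies, each gas ideal at 1 atm, 298.15 K. To reach a free energy of activation the electronic barrier is corrected for zero-point energy, for thermal enthalpy and, through minus the temperature times its change, for entropy. The electronic barrier of this step, 78.6 kcal/mol, becomes 86.3 kcal/mol in free energy: the correction amounts to +7.7 kcal/mol. +11.4 kcal/mol is the entropy term by itself: where two molecules moved and turned freely, one unit does so at the saddle point, and the rest has become vibration. 71 of this class's steps give a median correction of +8.2 kcal/mol; their middle four fifths span +6.4 kcal/mol to +9.4 kcal/mol; the step told here lies inside that range. For a further step of the class: its electronic barrier plus 8.2 kcal/mol, margin 1.8 kcal/mol: enough in at least four of five counted steps. This step's own sum, 86.8 kcal/mol, misses the computed 86.3 kcal/mol by 0.5 kcal/mol: inside the margin.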